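The bonds to be made and broken are read from the labels of this reaction: `c1ccc([C:2](=[O:6])[N-:1][N+:4]#[C:8]c2ccco2)cc1>>c1ccc(-[c:2]2[o:6][c:8](-c3ccco3)[n:4][n:1]2)cc1`. As drawn, from left to right, this step is a ring closure of an N-acyl nitrile imine to a 1,3,4-oxadiazole.

C8-O6 is the one bond that has to be made, and no bond between two atoms is lost outright: the rest of the change is a reshuffling of bond orders along a chain. The reactant `[O:6]=[C:2]([N-:1][N+:4]#[C:8]c1ccco1)c1ccccc1` is one open-chain molecule, and its reacting part runs O6, C2, N1, N4, C8. At one end stands the carbonyl group, with O6 doubly bonded to C2, and C2 carries a phenyl ring. C2 is singly bonded to N1, which bears the formal negative charge. N1 is joined to N4, which bears the formal positive charge, and N4 is triply bonded to C8. At the other end, C8 carries a furan ring, attached through the ring carbon next to the furan oxygen. The two formal charges cancel, so the molecule is neutral overall, and no second molecule takes part. The chain has five atoms, so joining its two ends, O6 and C8, closes a five-membered ring. C2-O6 drops to a single bond. N1-C2 rises to a double bond. C8-N4 goes from a triple bond to a double bond. The nitrogen-nitrogen bond stays in place, and neither the phenyl ring nor the furan ring takes part in any change. The product `c1ccc(-[c:2]2[n:1][n:4][c:8](-c3ccco3)[o:6]2)cc1` holds the new oxadiazole ring, in which O6 links C2 and C8, and the formal charges are gone.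

Electronic energies in the gas phase, barriers from the reactant at its lowest located minimum; both levels on geometries from B3LYP-D3(BJ)/def2-SVP. At M06-2X/def2-TZVP this step's barrier is 7.6 kcal/mol, at ωB97M-V/def2-TZVP 3.6 kcal/mol: a move by -4.0 kcal/mol. The class's own record, 44 steps computed alike: a median move of -3.3 kcal/mol, eight of ten from -3.6 kcal/mol to -3.2 kcal/mol: this step lies under the lower end of that span. In eight of ten or more of these steps the class's median, added to the barrier at M06-2X/def2-TZVP, gave the barrier at ωB97M-V/def2-TZVP to within 0.3 kcal/mol: on a next step of the class computed alike allow for that much. For this step the sum is 4.3 kcal/mol and the barrier at ωB97M-V/def2-TZVP 3.6 kcal/mol: 0.7 kcal/mol apart, outside the allowance.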